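Look at the groups around the reacting atoms in `N[C:8](=O)[N@H+:9](O)[O-:7]>>N[C:8](=O)[O:7][NH:9]O`: C8 is a carbonyl carbon with an amino group on it, and it is joined to N9, which carries a hydrogen, a hydroxy group and O7. In this step, as in every member of its class, a carbon-oxygen bond forms and a carbon-nitrogen bond breaks; the members are steps that start from one molecule, all from a public data set and recomputed here. In the steps of one class the same bonds change and the same ones share an atom; the members have at most 10 non-hydrogen atoms. What do you read off the charges? The reactant is neutral overall, with a formal positive charge on N9 and a formal negative charge on the oxygen O7 bonded to it. Is O7 attached to anything else? Its one neighbour is N9, and C8 lies one bond beyond N9. Which bonds have to change to reach the product? O7 forms a new bond to C8, the C8-O7 bond, and the N9-C8 bond breaks. And at the saddle point? There the reacting atoms C8, N9 and O7 form a ring of three atoms. What is new in the product? C8 now carries O7 where it carried N9, O7 bridges C8 and N9, and both O7 and N9 are formally neutral. Both barriers are electronic energies in the gas phase, counted from the minimum at the reactant end of the path, on geometries from B3LYP-D3(BJ)/def2-SVP. The barrier of this step: 23.1 kcal/mol at B3LYP/def2-SVP; 23.5 kcal/mol at B3LYP-D3(BJ)/def2-SVP; the move, +0.4 kcal/mol. Eight of ten of the 145 steps of its class computed alike show a move between +0.2 kcal/mol and +1.2 kcal/mol, with a median of +0.8 kcal/mol: this step lies inside that span. Add the class's median to a barrier at B3LYP/def2-SVP: in eight of ten or more of these steps the sum lay within 0.6 kcal/mol of the barrier at B3LYP-D3(BJ)/def2-SVP; on a next step of the class allow for as much. If nothing is added, this step's barrier at B3LYP/def2-SVP is 0.4 kcal/mol off the one at B3LYP-D3(BJ)/def2-SVP; once the median is added the distance is 0.4 kcal/mol (the sum: 23.9 kcal/mol): within the allowance. This step is one of the 145 steps counted.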